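At the whiteboard we begin with the bonds in `C[N+:2]([CH-:9][C:3](Cl)=[CH2:4])=[CH2:6]>>C[N:2]1[CH:9]=[C:3](Cl)[CH2:4][CH2:6]1`: C6-C4 forms, and the drawing shows no bond broken. Reading across the two sides, N2-C6 drops to a single bond, C3-C4 drops to a single bond, and C9-C3 rises to a double bond. On the left, N2 carries a methyl group and the formal positive charge, C9 carries the formal negative charge, and C3 carries the chlorine. The product on the right is a five-membered ring holding one nitrogen. The step drawn here, read from left to right, is a 1,5-electrocyclisation of a C-vinyl azomethine ylide.

C6 and C4 are the two methylene ends that have to meet. How close have they come at the top of the path? The optimised structure has C6-C4 measuring 2.45 Å at the transition state, set against C6-C4 measuring 1.54 Å at the product end of the path.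

The bond orders are of Wiberg's kind, in the IAO basis and the charges are IAO charges. How far has the new bond come, then, and what of the three bonds around it? C6-C4 stands at 31% of its change in bond order at the transition state. We read C6-C4 with a bond order of 0.42, beside C9-C3 with a bond order of 1.48, N2-C6 with a bond order of 1.31 and C3-C4 with a bond order of 1.43.

Do the two ends of the new bond shift in charge on the way up? We find C6 with a charge of -0.32 e at the reactant end of the path and C6 with a charge of -0.24 e at the transition state. For its partner we find C4 with a charge of -0.38 e at the reactant end of the path and C4 with a charge of -0.36 e at the transition state.

Where does the transition state lie between the two sides? The transition state is early. Does the path pause anywhere? The path runs in one stage.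

Now we turn to energies. Unless something else is named, an energy here is an electronic energy at B3LYP-D3(BJ)/def2-SVP in the gas phase, and a barrier is counted from the reactant at its lowest located minimum. How high is the climb? Keeping the structures of the saddle point and of the minima on both sides as B3LYP-D3(BJ)/def2-SVP gave them, the barrier in electronic energy above the reactant at its lowest located minimum in the gas phase is 10.6 kcal/mol at B3LYP-D3(BJ)/def2-SVP, 9.6 kcal/mol at B3LYP/6-31G(d), 9.0 kcal/mol at B3LYP-D3(BJ)/6-31G(d) and 11.3 kcal/mol at M06-2X/def2-TZVP. What does a continuum of acetonitrile do to that climb? Going from the gas phase to the SMD (solvation model based on density) continuum model of acetonitrile at B3LYP-D3(BJ)/def2-SVP, in electronic energy, moves the barrier, counted from the reactant at its lowest located minimum, by 0.2 kcal/mol, which counts as about the same. And where does the step end? The calculation places it at a -36.3 kcal/mol reaction energy in electronic energy between the separate, relaxed molecules of the two sides at B3LYP-D3(BJ)/def2-SVP in the gas phase.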